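What has to be known before any energy? Only what sits on the reacting atoms, and the drawing supplies that: `c1ccc([C:9]#[N+:1][CH2-:6])cc1.CC[C:4]#[CH:3]>>CC[C:4]1=[CH:3][CH2:6][N:1]=[C:9]1c1ccccc1`. One partner is `c1ccc([C:9]#[N+:1][CH2-:6])cc1`. There C9 carries the phenyl group and is bonded to N1, which bears the formal positive charge; N1 is bonded to C6, a methylene end with the formal negative charge. The other partner is `CC[C:4]#[CH:3]`, where C4 carries the ethyl group, C3 carries a hydrogen, and C4-C3 is drawn as a triple bond. Two bonds form, C9-C4 and C6-C3. The product `CC[C:4]1=[CH:3][CH2:6][N:1]=[C:9]1c1ccccc1` has a five-membered ring, and C4-C3 is drawn there as a double bond, as is C9-N1, which also starts as a triple bond.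

The step drawn here, read from left to right, is a 1,3-dipolar cycloaddition of a nitrile ylide to an alkyne.

What could be said about the height of the barrier from the drawing alone? The forecaster reasoned that the phenyl group on C9 would delocalize the ylide and make it less reactive. It reasoned that nitrile ylides should still be reactive dipoles. It judged that an alkyne without activating groups would be a reluctant partner. And the overall energy change? The forecaster reasoned that two pi bonds would be traded for two sigma bonds. It expected the high-energy dipole to be consumed and a neutral ring to remain. It thought some phenyl conjugation would be lost. It concluded that the step should release energy on balance.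

So how high is the barrier, and what exactly is being counted? Unless something else is named, barriers are counted from the separated molecules and given in electronic energy, in the gas phase, at ωB97M-V/def2-TZVP//B3LYP-D3(BJ)/def2-SVP. The calculation gives a 9.1 kcal/mol barrier above the separated molecules, in electronic energy at ωB97M-V/def2-TZVP//B3LYP-D3(BJ)/def2-SVP in the gas phase. The blind forecast of 12.0 kcal/mol for the barrier in electronic energy above the separated molecules at ωB97M-V/def2-TZVP//B3LYP-D3(BJ)/def2-SVP in the gas phase was 2.9 kcal/mol too high.

A barrier needs a zero. What if the two partners have already met? That start brings a 13.6 kcal/mol barrier above the complex of the two partners, in electronic energy at ωB97M-V/def2-TZVP//B3LYP-D3(BJ)/def2-SVP in the gas phase. How far apart do the two zeros lie at the level of the geometries? Counted from the complex of the two partners the barrier in electronic energy at B3LYP-D3(BJ)/def2-SVP in the gas phase is 5.6 kcal/mol higher than counted from the separated molecules. One caution: in a basis of this size each partner borrows the other's basis functions once the two are close, which lowers the complex and the transition state by a few kcal/mol against the separated molecules (basis-set superposition).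

Does the number depend on the method? Keeping the structures of the saddle point and of the minima on both sides as B3LYP-D3(BJ)/def2-SVP gave them, the barrier in electronic energy above the separated molecules in the gas phase is 6.4 kcal/mol at B3LYP-D3(BJ)/def2-SVP, 8.0 kcal/mol at B3LYP-D3(BJ)/def2-TZVP, 9.0 kcal/mol at M06-2X/6-311+G(d,p), 9.5 kcal/mol at ωB97X-D/6-311+G(d,p) and 9.1 kcal/mol at ωB97M-V/def2-TZVP. What does the basis set alone do? Going from B3LYP-D3(BJ)/def2-SVP to B3LYP-D3(BJ)/def2-TZVP//B3LYP-D3(BJ)/def2-SVP, in electronic energy in the gas phase, raises the barrier, counted from the separated molecules, by 1.6 kcal/mol. And a change of functional and basis at once? Going from B3LYP-D3(BJ)/def2-SVP to M06-2X/6-311+G(d,p)//B3LYP-D3(BJ)/def2-SVP, in electronic energy in the gas phase, raises the barrier, counted from the separated molecules, by 2.6 kcal/mol. The other functional answers in its own way: going from B3LYP-D3(BJ)/def2-SVP to ωB97X-D/6-311+G(d,p)//B3LYP-D3(BJ)/def2-SVP, in electronic energy in the gas phase, raises the barrier, counted from the separated molecules, by 3.1 kcal/mol.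

What remains is the surrounding medium. Going from the gas phase to a conductor-like polarizable continuum model of acetonitrile at B3LYP-D3(BJ)/def2-SVP, in electronic energy, raises the barrier, counted from the separated molecules, by 1.8 kcal/mol. And the second treatment? Going from the gas phase to the SMD (solvation model based on density) continuum model of acetonitrile at B3LYP-D3(BJ)/def2-SVP, in electronic energy, raises the barrier, counted from the separated molecules, by 1.8 kcal/mol. Then the other solvent. Going from the gas phase to a conductor-like polarizable continuum model of toluene at B3LYP-D3(BJ)/def2-SVP, in electronic energy, moves the barrier, counted from the separated molecules, by 1.0 kcal/mol: the two values count as about the same. And its second treatment? Going from the gas phase to the SMD (solvation model based on density) continuum model of toluene at B3LYP-D3(BJ)/def2-SVP, in electronic energy, raises the barrier, counted from the separated molecules, by 1.5 kcal/mol.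

Where does the step lead? The path has a reaction energy of -89.5 kcal/mol between the minima at the two ends of the path, in electronic energy at ωB97M-V/def2-TZVP//B3LYP-D3(BJ)/def2-SVP in the gas phase. The same path shows a reaction energy of -85.1 kcal/mol between the minima at the two ends of the path, in electronic energy at B3LYP-D3(BJ)/def2-SVP in the gas phase. The reaction has a reaction energy of -94.0 kcal/mol between the separate, relaxed molecules of the two sides, in electronic energy at ωB97M-V/def2-TZVP//B3LYP-D3(BJ)/def2-SVP in the gas phase. The blind forecast of -56.0 kcal/mol for the reaction energy in electronic energy between the separate, relaxed molecules of the two sides at ωB97M-V/def2-TZVP//B3LYP-D3(BJ)/def2-SVP in the gas phase was 38.0 kcal/mol too high.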